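`[H]/N=[C:2](/C)[N:9](C)[C:3](N)=[CH2:1]`

Start with the ring of four atoms at the saddle point, C1, C2, N9 and C3, where all the bonds of this reaction change: `[H]/N=[C:2](/C)[N:9](C)[C:3](N)=[CH2:1]>>[H]/N=[C:2](/C)[CH2:1]/[C:3](N)=[N:9]/C`. This step is classed by the bonds that change in it: a carbon-carbon bond forms, a carbon-nitrogen bond breaks, a carbon-nitrogen single bond becomes a double bond and a carbon-carbon double bond becomes a single bond; the other members are steps that start from one molecule, taken from two public data sets and computed anew, that share this pattern. The sorting looks at the changing bonds and at which of them share an atom, at nothing beyond in the molecule; the members hold up to 10 non-hydrogen atoms. What do you have on the left? One open-chain molecule with N9 at its centre: this nitrogen carries a methyl group and joins two carbons, C2 and C3. What sits on C2? A methyl group and a double bond to a nitrogen with one hydrogen. And on C3? An amino group and a double bond to the methylene end, C1. Now look at C1, the terminal carbon of the chain. Which partner does it take? It takes C2, across N9: C2-C1 forms. N9-C2 breaks in the same step. What happens to the other two bonds of the four? N9-C3 rises to a double bond, and C3-C1 drops to a single bond. What is new in the product? C1 is now a methylene group between C2 and C3, C2 bears C1 where it bore N9, and C3 bears a double bond to N9, the nitrogen with the methyl group. Measured from the minimum at the reactant end of the path, the two barriers share one level, B3LYP-D3(BJ)/def2-SVP in the gas phase, which also gave geometries and harmonic frequencies; in this class one molecule passes through the saddle point. Vibrations keep half a quantum each even at absolute zero: the zero-point energy; its change on the way to the saddle point goes into the barrier. The electronic barrier of this step, 47.3 kcal/mol, becomes 44.9 kcal/mol with zero-point energy: the correction amounts to -2.4 kcal/mol. Among 194 steps of this class the correction runs from -3.1 kcal/mol to -1.6 kcal/mol in four cases of five, with -2.3 kcal/mol as its median; the step told here lies inside that range. Taking 2.3 kcal/mol off the electronic barrier of each of these steps gave the one with zero-point energy to within 0.8 kcal/mol in at least four cases in five: the margin to keep. Here: 45.0 kcal/mol with the median correction, 44.9 kcal/mol by the calculation: 0.1 kcal/mol apart, inside the margin.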